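The 2-furyl member: `C[S@@:6](=[O:9])[C:1](C)(CCc1ccco1)[CH3:2]>>C[S:6][OH:9].C[C:1](CCc1ccco1)=[CH2:2]`

The cyanomethyl member: `C[S@@:6](=[O:9])[C:1](C)(CCCC#N)[CH3:2]>>C[S:6][OH:9].C[C:1](CCCC#N)=[CH2:2]`

The two reactions shown share their class: either one, taken from left to right as drawn, is a sulfoxide syn elimination.

What both reactions share is the reacting end. The left-hand side is a single molecule: S6 carries a methyl group and O9 and is bound to C1, and C1 also carries a methyl group, the chain and C2, a methyl carbon with H2 on it. The right-hand side has two molecules. One is identical in both reactions: S6 with its methyl group and O9, with the former H2 now on O9. The other is an alkene with C1 and C2 as its double-bonded carbons, and C1 keeps its methyl group and the chain. Bond changes, the same for both members: H2-O9 forms, H2-C2 breaks, C1-S6 breaks, S6-O9 drops to a single bond, and C2-C1 rises to a double bond. The changed group stands at the end of the chain: a furan ring bound through the carbon next to its oxygen in the 2-furyl member, a cyanomethyl group in the cyanomethyl member. On the left-hand side that group sits two methylene units away from C1, on no atom whose bonds change and next to none. On the right-hand side it sits in the alkene, again two methylene units away from C1.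

The same structures, those optimised in the gas phase, are used in both media; reaction energies are ranked with their signs, the more negative being the lower, and not ranked at 1.0 kcal/mol or less apart; neither the kind of energy nor the level changes: each number is an electronic reaction energy at B3LYP-D3(BJ)/def2-SVP; both reaction energies are defined alike: the difference between the separate, relaxed molecules of the two sides, with the left-hand side subtracted.

The 2-furyl member has a reaction energy of 13.8 kcal/mol in the gas phase, the cyanomethyl member one of 12.4 kcal/mol; the cyanomethyl member's reaction energy is the lower of the two, by 1.4 kcal/mol.

The reaction energies in a conductor-like polarizable continuum model of acetonitrile are 14.4 kcal/mol (the 2-furyl member) and 12.9 kcal/mol (the cyanomethyl member), so that the cyanomethyl member lies 1.5 kcal/mol lower.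

The difference, the cyanomethyl member's reaction energy less the 2-furyl member's, is itself a reaction energy: that of a formal exchange, the cyanomethyl member's reaction run forwards and the 2-furyl member's run backwards.

The 2-furyl member's reaction energy shifts by +0.6 kcal/mol between the gas phase and the conductor-like model of acetonitrile; the cyanomethyl member's shifts by +0.5 kcal/mol; the difference between the two changes by 0.1 kcal/mol, from -1.4 kcal/mol to -1.5 kcal/mol.

The count for this class covers 80 pairs built from 76 reactions: signs aside, the median is 0.8 kcal/mol for a reaction energy's shift and 0.9 kcal/mol for a difference's change, and 1.9 kcal/mol bounds the change in eight pairs out of ten; ranking is possible in the gas phase for 46 pairs: in the conductor-like model of acetonitrile the ranking comes out the same in 37, opposite in none, too close to call in 9; the pairs counted for the class include this pair.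

For one more pair from the class, the difference in the gas phase is kept as the estimate in the conductor-like model of acetonitrile, with 1.9 kcal/mol either way covering eight cases out of ten; the ranking is kept in 37 of 46 ranked pairs; in this class one reaction energy alone shifts no more than a difference changes: 0.8 kcal/mol against 0.9 kcal/mol in the median; whether the continuum model is right in itself, these counts do not say.

Held against that rule, this pair's difference changes by 0.1 kcal/mol, within the rule's 1.9 kcal/mol; the ranking is the same both times: the cyanomethyl member lies lower in the gas phase and in the conductor-like model of acetonitrile.

How often such an estimate holds was counted on some computed cases of the class; for further cases it may hold less often.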